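The groups at the reacting atoms can be read from the reaction as drawn: `[CH:1]#[N+:5][NH-:2].Fc1cc(F)cc([C:4]#[N:8])c1>>Fc1cc(F)cc(-[c:4]2[nH:2][n:5][cH:1][n:8]2)c1`. The step drawn here, read from left to right, is a 1,3-dipolar cycloaddition of a nitrile imine to a cyano group. The nitrile imine, `[CH:1]#[N+:5][NH-:2]`, is the unsubstituted parent: its two end atoms, C1 and N2, each bear one hydrogen and nothing besides. The drawing places the formal positive charge on the central atom N5 and the formal negative charge on N2. Its partner, `Fc1cc(F)cc([C:4]#[N:8])c1`, is a benzene ring that bears the cyano group, C4 joined to N8, with two fluorine atoms on the ring, each meta to the carbon that holds the cyano group. C4 carries this ring as its one substituent, while N8 is the bare end of the cyano group. The product, `Fc1cc(F)cc(-[c:4]2[nH:2][n:5][cH:1][n:8]2)c1`, is a single molecule with a new five-membered ring made of C4, N2, N5, C1 and N8, three nitrogen atoms and two carbon atoms, and it is drawn with no formal charges. Two bonds are new on the product side: C1-N8 links the carbon end of the nitrile imine to the nitrogen of the cyano group, and N2-C4 links its nitrogen end to the cyano carbon. C1-N5 and N8-C4, each drawn triple on the reactant side, stand as ring bonds in the product. In the product the fluorinated benzene ring sits on C4, the ring carbon now bonded to N2, which bears the hydrogen. Throughout this class two molecules become one; a single level serves throughout, B3LYP-D3(BJ)/def2-SVP in the gas phase, for geometries and harmonic frequencies too; a reaction energy here is the product side's energy less the reactant side's, taken between the separate, relaxed molecules of the two sides. In electronic energy the reaction energy is -84.5 kcal/mol, with zero-point energy -78.1 kcal/mol: this step's correction comes to +6.4 kcal/mol. Zero-point energy is what vibrations hold even at absolute zero; two molecules end as one, so free motion has turned into further vibrations, and the product side holds more zero-point energy. Taking every class together, over 22,029 computed steps in which two molecules become one, none larger than 28 non-hydrogen atoms, the median correction is +4.5 kcal/mol, four in five from +3.4 kcal/mol to +5.6 kcal/mol; for a similar step of a class not counted here: add 4.5 kcal/mol to its electronic reaction energy; margin 1.1 kcal/mol. That margin comes from the classes counted, most of them cycloadditions, and holds less often outside them. Among 63 counted steps of this class the median correction is +5.4 kcal/mol; +5.0 kcal/mol to +6.5 kcal/mol holds four in five; this step lies inside that range. On a further step of the class the estimate of the reaction energy with zero-point energy is its electronic reaction energy plus 5.4 kcal/mol, give or take 1.1 kcal/mol, that range's farthest reach from its median; it is the correction's spread that the margin measures: how accurate the reaction energy is at this level is another matter. Here the rule by the count of molecules yields -80.0 kcal/mol and the calculation -78.1 kcal/mol: a gap of 1.9 kcal/mol, outside that rule's margin of 1.1 kcal/mol. With the class's median instead, -84.5 kcal/mol plus 5.4 kcal/mol makes -79.1 kcal/mol, 1.0 kcal/mol away from the computed -78.1 kcal/mol, inside the class's margin of 1.1 kcal/mol; of the two the class's rule lands nearer.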